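Start with what sits on the reacting atoms in `C=[C:4]=[CH:7][CH:5](C=O)[OH:9]>>C=[C:4]([OH:9])/[CH:7]=[CH:5]/C=O`: C5 carries a hydroxyl group and an aldehyde group, and C7 stands next to it, at the end of two cumulated double bonds whose central carbon is C4. A carbon-oxygen bond forms, a carbon-oxygen bond breaks, a carbon-carbon single bond becomes a double bond and a carbon-carbon double bond becomes a single bond: this pattern the step shares with the other members of its class, steps that start from one molecule, all from two public data sets, all recomputed alike. The sorting looks at the changing bonds and at which of them share an atom, at nothing beyond in the molecule; the members hold up to 10 non-hydrogen atoms.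

What is the reactant, `C=[C:4]=[CH:7][CH:5]([OH:9])C=O`? It is an open chain of five carbons, an allene joined to a carbon that bears the hydroxyl and aldehyde groups. The methylene end is double-bonded to C4, C4 is double-bonded to C7, and C7 bears one hydrogen and a single bond to C5. C5 bears one hydrogen as well, with O9 as the oxygen of its hydroxyl group. C4 bears no hydrogen. Which bonds change? C5-O9 breaks and C4-O9 forms, while C4-C7 drops to a single bond and C7-C5 rises to a double bond. What do the reacting atoms make at the saddle point? C4, C7, C5 and O9 form a ring of four atoms there. What is new in the product, `C=[C:4]([OH:9])/[CH:7]=[CH:5]/C=O`? It is an enol: O9 and its hydrogen now stand on C4, and the new double bond, drawn trans, carries the aldehyde group at C5.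

Gas phase, electronic energies, barriers from the minimum at the reactant end of the path; the geometries come from B3LYP-D3(BJ)/def2-SVP. 62.4 kcal/mol at B3LYP-D3(BJ)/def2-SVP, 66.3 kcal/mol at ωB97M-V/def2-TZVP: this step's barrier moves by +3.9 kcal/mol between the two. Among the 302 steps of its class computed alike the median move is +0.7 kcal/mol; between -1.5 kcal/mol and +4.4 kcal/mol lie eight of ten: this step lies inside that span. Here the allowance outweighs the class's median move, +0.7 kcal/mol; take the barrier at B3LYP-D3(BJ)/def2-SVP of a next step computed alike and add the median of its class; the barrier at ωB97M-V/def2-TZVP should lie within 3.7 kcal/mol of that: eight of ten or more of the counted steps lay inside. This step's own barriers, 62.4 kcal/mol at B3LYP-D3(BJ)/def2-SVP and 66.3 kcal/mol at ωB97M-V/def2-TZVP, differ by 3.9 kcal/mol; the class's median added gives a sum of 63.1 kcal/mol, 3.2 kcal/mol away: within the allowance. This step belongs to the 302 steps counted.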